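How high is the barrier of this step, and how far does that number differ from one level of theory to another?

Let us begin with the drawing, before any energy: `C1CC1[N+:6](=[CH2:5])[O-:1].c1cc([C:7]#[CH:9])co1>>c1cc([C:7]2=[CH:9][O:1][N:6](C3CC3)[CH2:5]2)co1`. On the left, C5 is a methylene end, double-bonded to N6. N6 also bears O1 and a three-membered carbon ring, with a positive formal charge on N6 and a negative one on O1. In the other molecule, C7 and C9 are the two carbons of a triple bond. C9 carries a hydrogen, and C7 carries a five-membered ring that holds one oxygen atom.

Now read the right-hand side. C5-C7 forms and O1-C9 forms, and the drawn product has a new five-membered ring of O1, N6, C5, C7 and C9. C5-N6 drops to a single bond, and C7-C9 is drawn there as a double bond.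

As drawn, from left to right, this step is a 1,3-dipolar cycloaddition of a nitrone to an alkyne.

The saddle point and the minima on both sides were optimised at B3LYP-D3(BJ)/def2-SVP, and in that saddle point the reacting atoms form a ring of five atoms. Every other level is a single point on those geometries. Two questions are open: what do the barrier and the reaction energy come to at the geometry's own level, and what do they come to elsewhere?

Unless something else is named, barriers are counted from the separated molecules and given in electronic energy, in the gas phase, at B3LYP-D3(BJ)/def2-SVP. For this saddle point the calculation arrives at a barrier that comes to 10.8 kcal/mol above the separated molecules, in electronic energy at B3LYP-D3(BJ)/def2-SVP in the gas phase. Between the two sides of the drawing stands a -50.3 kcal/mol reaction energy between the separate, relaxed molecules of the two sides, in electronic energy at B3LYP-D3(BJ)/def2-SVP in the gas phase.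

Next, keep the functional and change the basis set alone. What stands there for the barrier? The single point delivers a barrier that comes to 10.1 kcal/mol above the separated molecules, in electronic energy at B3LYP-D3(BJ)/6-31G(d)//B3LYP-D3(BJ)/def2-SVP in the gas phase. For the two sides we get a -52.3 kcal/mol reaction energy between the separate, relaxed molecules of the two sides, in electronic energy at B3LYP-D3(BJ)/6-31G(d)//B3LYP-D3(BJ)/def2-SVP in the gas phase. Set against B3LYP-D3(BJ)/def2-SVP, B3LYP-D3(BJ)/6-31G(d)//B3LYP-D3(BJ)/def2-SVP moves the barrier, counted from the separated molecules, by 0.7 kcal/mol: the two values count as about the same; both barriers are in electronic energy in the gas phase.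

The remaining single point changes both functional and basis set. What stands there? For the saddle point we have a barrier that comes to 15.4 kcal/mol above the separated molecules, in electronic energy at ωB97M-V/def2-TZVP//B3LYP-D3(BJ)/def2-SVP in the gas phase. For the two sides we have a -50.8 kcal/mol reaction energy between the separate, relaxed molecules of the two sides, in electronic energy at ωB97M-V/def2-TZVP//B3LYP-D3(BJ)/def2-SVP in the gas phase. Set against B3LYP-D3(BJ)/def2-SVP, ωB97M-V/def2-TZVP//B3LYP-D3(BJ)/def2-SVP raises the barrier, counted from the separated molecules, by 4.6 kcal/mol; both barriers are in electronic energy in the gas phase.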